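`CC(=O)[CH:3]=[N+:2]=[N-:4].[CH2:1]=[S:8]`

Two bonds have to be made, C3-S8 and N4-C1, and the drawing marks none that breaks outright: `CC(=O)[CH:3]=[N+:2]=[N-:4].[CH2:1]=[S:8]>>CC(=O)[C@@H:3]1[N:2]=[N:4][CH2:1][S:8]1`.

The step drawn here, read from left to right, is a 1,3-dipolar cycloaddition of a diazo compound to a thiocarbonyl group.

Partner A is `CC(=O)[CH:3]=[N+:2]=[N-:4]`, which bears N2, C3 and N4, and partner B is `[CH2:1]=[S:8]`, which bears C1 and S8.

Start with what sits on the reacting atoms. C3 carries one hydrogen and the acetyl group, and it is joined to N2, which in turn is joined to the end atom N4. The formal plus stands on N2 and the formal minus on N4. C1 carries two hydrogens and is double-bonded to S8, and nothing else is attached to that small molecule.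

Now the product side. C3-N2 drops to a single bond. S8-C1 drops to a single bond. N2-N4 is drawn double on both sides. The product is a five-membered ring of two carbons, two nitrogens and one sulfur, and the formal charges are gone.

That leaves several open questions. Does one new bond get going ahead of the other? Where between the two ends does the top of the path lie? Which partner hands over electrons, and which one has to bend? How high is the climb, and where does it end?

The optimised saddle point has a single imaginary frequency of 352i cm-1. The reacting atoms form a ring of five atoms there, and the shape is s-cis: the non-reacting carbonyl group on C3 has its oxygen on the same side of its bond to C3 as the double bond C3-N2. The calculation has lengths of 2.45 Å for C3-S8 and 2.14 Å for N4-C1 at the transition state. The finished ring has C3-S8 at 1.85 Å at the product end of the path and N4-C1 at 1.47 Å.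

To see how far each bond has come, note that bond orders are Wiberg bond orders in the IAO basis and charges are IAO charges, at B3LYP-D3(BJ)/def2-SVP. The bond order of C3-S8 at the transition state, 0.34, and that of N4-C1, 0.38, are about the same. C3-S8 has covered 35% of the way to its product bond order at the transition state, and N4-C1 has covered 37% of the way to its product bond order. At the transition state, N4-C1 and C3-S8 are about equally far along, and along the path N4-C1 and C3-S8 change together. The multiple bonds of the two partners show a C3-N2 bond order of 1.30 at the transition state, an S8-C1 bond order of 1.56 and an N2-N4 bond order of 2.28.

And the position of the top? The two forming bonds have made 36% of their change in bond order on average, and this is an early transition state.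

Which partner gives electrons? The gap from the HOMO of partner A to the LUMO of partner B at B3LYP-D3(BJ)/def2-SVP, 4.3 eV, and the gap from the HOMO of partner B to the LUMO of partner A at B3LYP-D3(BJ)/def2-SVP, 4.3 eV, are about the same. On the charges, partner A has given up 0.14 e of charge at the transition state, and partner B has taken up 0.14 e of charge at the transition state.

Next come the energies, and for these energies are given in free energy (harmonic, 1 M) at ωB97M-V/def2-TZVP//B3LYP-D3(BJ)/def2-SVP in the gas phase, unless something else is named, and a barrier is counted from the separated molecules. What does it cost to bend each partner into shape? The electronic distortion energy of partner A at B3LYP-D3(BJ)/def2-SVP in the gas phase, 16.9 kcal/mol, is larger than that of partner B, 3.9 kcal/mol. The two bent partners then meet with an electronic interaction energy of -19.4 kcal/mol between the two distorted partners at the transition state at B3LYP-D3(BJ)/def2-SVP in the gas phase.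

How high is the climb? The calculation puts it at a barrier in free energy (harmonic, 1 M) above the separated molecules at ωB97M-V/def2-TZVP//B3LYP-D3(BJ)/def2-SVP in the gas phase that comes to 16.6 kcal/mol. The step closes with a -17.0 kcal/mol reaction energy in free energy (harmonic, 1 M) between the separate, relaxed molecules of the two sides at ωB97M-V/def2-TZVP//B3LYP-D3(BJ)/def2-SVP in the gas phase.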